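`[H]/N=[C:4](\NN)[CH2:1][NH:5][CH:9]=O`

How far apart do this step's barriers lie in two kinds of calculation, and what should I allow for on a next step of its kind?

Start with the groups on the drawing: in the one reactant molecule a formyl group sits on N5, the methylene carbon C1 links N5 to C4, and C4 carries an imine group and a hydrazinyl group: `[H]/N=[C:4](\NN)[CH2:1][NH:5][CH:9]=O>>[NH:5]=[CH2:1].[H]/N=[C:4](\NN)[CH:9]=O`. This step is classed by the bonds that change in it: a carbon-carbon bond forms, a carbon-carbon bond breaks, a carbon-nitrogen bond breaks and a carbon-nitrogen single bond becomes a double bond; the other members are steps that start from one molecule, taken from two public data sets and computed anew, that share this pattern. The sorting looks at the changing bonds and at which of them share an atom, at nothing beyond in the molecule; the members hold up to 10 non-hydrogen atoms.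

Now take those atoms in turn. C1 bears two hydrogens, N5 bears one, and the formyl carbon C9 bears one hydrogen and a doubly bonded oxygen. C4 has a double bond to the imine nitrogen and a single bond to the hydrazinyl nitrogen. In this step C1-C4 breaks and N5-C9 breaks, while the new bond C4-C9 forms. C1-N5 rises to a double bond. At the saddle point the reacting atoms form a ring of four atoms: C1, C4, C9 and N5. One molecule gives two. The first is the small imine `[CH2:1]=[NH:5]`, made of C1 and N5. The second is `[H]/N=[C:4](/[CH:9]=O)NN`, in which C4 now bears the formyl group directly.

On geometries from B3LYP-D3(BJ)/def2-SVP throughout: electronic energies in the gas phase, with barriers from the minimum at the reactant end of the path. Between B3LYP/def2-SVP and B3LYP-D3(BJ)/def2-SVP this step's barrier moves by -1.2 kcal/mol: from 94.5 kcal/mol to 93.3 kcal/mol. The 162 steps of its class computed alike show -0.6 kcal/mol in the median for that change, eight of ten between -1.7 kcal/mol and +0.2 kcal/mol: this step lies inside that span. The class moves by -0.6 kcal/mol in the median, by less than its allowance; on a single step the median may help or not; the barrier at B3LYP-D3(BJ)/def2-SVP of a next step computed alike is estimated by its barrier at B3LYP/def2-SVP with the class's median added, give or take 1.1 kcal/mol: the sum lay that near in eight of ten or more of the steps counted. This step's own barriers, 94.5 kcal/mol at B3LYP/def2-SVP and 93.3 kcal/mol at B3LYP-D3(BJ)/def2-SVP, differ by 1.2 kcal/mol; adding the median gives 93.9 kcal/mol and leaves 0.6 kcal/mol: within the allowance. This step is itself among the 162 steps counted.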